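Notes to self, starting from the drawing: `C[C:7]#[N+:4][CH-:8]/[C:9](C)=[N:6]/c1cc(F)cc(F)c1>>C[c:7]1[n:4][cH:8][c:9](C)[n:6]1-c1cc(F)cc(F)c1`. On the left the chain is open. C7 carries a methyl group and is drawn triple-bonded to N4, which has the formal plus charge. N4 is joined to C8, which has one hydrogen and the formal minus charge. C8 is joined to C9, which carries the second methyl group and is drawn double-bonded to N6. N6 carries the aryl ring, and both fluorines stand on that ring, away from the reacting atoms. The two ends of the chain are C7 and N6, so the bond that forms is C7-N6. The product has a five-membered ring and carries no formal charges. In the drawn form of that ring, C9-N6 drops to a single bond and C8-C9 rises to a double bond. C7-N4 stands in the ring as well, and drops from a triple to a double bond.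

The step drawn here, read from left to right, is a ring closure of a C-imidoyl nitrile ylide to an imidazole.

What do I want to pin down for later? How high is the climb to the saddle point? From which minimum does that number start? How far does it move when the method changes? And where does the path end in energy?

Before any number, the convention. What follows is electronic energy at ωB97M-V/def2-TZVP on geometries from B3LYP-D3(BJ)/def2-SVP in the gas phase wherever nothing else is named, with each barrier counted from the reactant at its lowest located minimum. For this closure the calculation gives a barrier of 0.9 kcal/mol in electronic energy above the reactant at its lowest located minimum at ωB97M-V/def2-TZVP//B3LYP-D3(BJ)/def2-SVP in the gas phase.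

Now the starting point of the count. The path has a minimum of its own at the reactant end, and that is a second place to count from. The step then shows a barrier of 0.9 kcal/mol in electronic energy above the minimum at the reactant end of the path at ωB97M-V/def2-TZVP//B3LYP-D3(BJ)/def2-SVP in the gas phase.

Next, the method. Keeping the structures of the saddle point and of the minima on both sides as B3LYP-D3(BJ)/def2-SVP gave them, the barrier in electronic energy above the reactant at its lowest located minimum in the gas phase is 1.2 kcal/mol at B3LYP-D3(BJ)/def2-SVP, 1.7 kcal/mol at M06-2X/6-31G(d), 1.2 kcal/mol at PBE0-D3(BJ)/def2-SVP, 1.6 kcal/mol at ωB97X-D/def2-TZVP and 0.9 kcal/mol at ωB97M-V/def2-TZVP.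

For the shifts, one at a time: set against B3LYP-D3(BJ)/def2-SVP, M06-2X/6-31G(d)//B3LYP-D3(BJ)/def2-SVP moves the barrier, counted from the reactant at its lowest located minimum, by 0.5 kcal/mol, which counts as about the same, both in electronic energy in the gas phase. Next, set against B3LYP-D3(BJ)/def2-SVP, PBE0-D3(BJ)/def2-SVP//B3LYP-D3(BJ)/def2-SVP moves the barrier, counted from the reactant at its lowest located minimum, by 0.0 kcal/mol, which counts as about the same, both in electronic energy in the gas phase. And the third one: set against B3LYP-D3(BJ)/def2-SVP, ωB97X-D/def2-TZVP//B3LYP-D3(BJ)/def2-SVP moves the barrier, counted from the reactant at its lowest located minimum, by 0.4 kcal/mol, which counts as about the same, both in electronic energy in the gas phase.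

Last, where the step leads. The closure carries a reaction energy in electronic energy between the minima at the two ends of the path at B3LYP-D3(BJ)/def2-SVP in the gas phase that comes to -54.8 kcal/mol. The step ends with a reaction energy in electronic energy between the minima at the two ends of the path at ωB97M-V/def2-TZVP//B3LYP-D3(BJ)/def2-SVP in the gas phase that comes to -61.8 kcal/mol.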